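`C[CH2:1][OH:7].FC(F)[C:8](C1CCC1)=[O:5]>>C[CH:1]=[O:7].FC(F)[C@H:8](C1CCC1)[OH:5]`

`C[CH2:1][OH:7].COc1ccccc1[C:8](C(F)F)=[O:5]>>C[CH:1]=[O:7].COc1ccccc1[C@H:8](C(F)F)[OH:5]`

Read from left to right, both reactions drawn here are of one class: each is an uncatalysed transfer of two hydrogens from an alcohol to a carbonyl group.

A single group separates the two structures: the substituent on C8 is a cyclobutyl ring in the cyclobutyl member and a 2-methoxyphenyl ring in the 2-methoxyphenyl member. C8 is the carbonyl carbon of the ketone, and the varied group stands directly on this atom, which gains a bond to hydrogen. In the cyclobutyl member, a saturated four-membered ring is bonded to C8 through one of its ring carbons. In the 2-methoxyphenyl member, a benzene ring is bonded to C8 through one ring carbon, and the methoxy group occupies the adjacent ring carbon, with its oxygen three bonds from C8. The second substituent on C8, a difluoromethyl group, is common to both ketones. The other reactant is also common to both: ethanol, with C1 as its methylene carbon, bearing H1, and O7 as its hydroxyl oxygen, bearing H7.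

Two bonds form and two break in both members. H1-C8 forms and H1-C1 breaks, and H1 passes from C1 to C8. H7-O5 forms and O7-H7 breaks, and H7 passes from O7 to O5. C1-O7 rises to a double bond, and C8-O5 drops to a single bond. The products are acetaldehyde, with its carbonyl group at C1 and O7, and a secondary alcohol: C8 now carries the former H1, the hydroxyl oxygen O5, the difluoromethyl group and the varied group, and is drawn with a defined configuration.

The level and the medium stay the same throughout: B3LYP-D3(BJ)/def2-SVP, in the gas phase; both kinds of energy are asked on one set of geometries, optimised at B3LYP-D3(BJ)/def2-SVP, with the harmonic frequencies from there; the two barriers have one kind of zero: the separated molecules; which barrier is the lower is said only for gaps over 1.0 kcal/mol; 298.15 K and 1 atm, ideal gas, are the conditions of the free energies; at the saddle point the two molecules move as one: of two molecules' translation and rotation only one molecule's is left, and the free energy counts that loss where the electronic energy does not.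

In electronic energy, the cyclobutyl member has a barrier of 16.2 kcal/mol and the 2-methoxyphenyl member one of 15.9 kcal/mol: the two lie 0.3 kcal/mol apart, too close to call.

The cyclobutyl member comes to a barrier of 26.2 kcal/mol in free energy, the 2-methoxyphenyl member to one of 25.0 kcal/mol, a gap of 1.2 kcal/mol with the 2-methoxyphenyl member as the lower.

The change from electronic energy to free energy moves the cyclobutyl member's barrier by +10.0 kcal/mol and the 2-methoxyphenyl member's by +9.1 kcal/mol; the 2-methoxyphenyl member's barrier less the cyclobutyl member's makes a gap of -0.3 kcal/mol before the change and of -1.2 kcal/mol after, a move of 0.9 kcal/mol.

Among 250 counted pairs that 226 reactions of the class form, a barrier's move has a median size of 9.8 kcal/mol, a gap's move one of 0.5 kcal/mol, and eight of ten gaps move by no more than 0.9 kcal/mol; where the gap is called in electronic energy, in 136 pairs, the order holds in free energy in 110, turns in none and is too close to call in 26; the count holds this pair too.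

Should a further pair of this class come up, the gap in free energy is estimated as the gap in electronic energy, plus or minus 0.9 kcal/mol in eight cases of ten; a single barrier is another matter: its median move, 9.8 kcal/mol, is at least twice the gap's, 0.5 kcal/mol; what is counted is how the change of the kind of energy carries through a pair, not the error of the harmonic treatment.

Worked on this pair: a move of 0.9 kcal/mol, within the 0.9 kcal/mol that eight of ten keep; too close to call in electronic energy, the pair's order is called in free energy: the 2-methoxyphenyl member has the lower barrier.

How often such an estimate holds was counted on some computed cases of the class; for further cases it may hold less often.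

Outside that comparison, on the same geometries, the more reliable ωB97M-V/def2-TZVP gives electronic barriers of 25.6 kcal/mol for the cyclobutyl member and 24.6 kcal/mol for the 2-methoxyphenyl member.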